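`C[C:2]1=[CH:5][C@@H:7](OC(F)(F)F)[O:1]1`

A methyl group sits on C2, one hydrogen on C5, and one hydrogen and a trifluoromethoxy group on C7 in the reactant of this step: `C[C:2]1=[CH:5][C@@H:7](OC(F)(F)F)[O:1]1>>C[C:2](/[CH:5]=[CH:7]\OC(F)(F)F)=[O:1]`. C7 carries two oxygens, O1 and the oxygen of the trifluoromethoxy group, and with its four different neighbours it is a stereocentre.

What holds these atoms together? In `C[C:2]1=[CH:5][C@@H:7](OC(F)(F)F)[O:1]1` a ring of four atoms runs O1, C2, C5, C7 and back to O1. C2 and C5 share the double bond of the ring, and C7 is its one saturated carbon. O1 bridges C7 and C2, the two ends of a chain of three carbons.

Which bonds have to change on the way to `C[C:2](=[O:1])/[CH:5]=[CH:7]\OC(F)(F)F`? The product has no ring at all: it is an open carbon chain with O1 on C2 as a ketone oxygen. O1-C7 breaks, and the ring opens at the saturated carbon. This one break is the whole change in connectivity: no bond forms between atoms that were apart. Each of the other three ring bonds changes its order: O1-C2 rises to a double bond, C5-C7 rises to a double bond and C2-C5 drops to a single bond.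

Where do the groups end up? The methyl group stays on C2, now a ketone carbon. The trifluoromethoxy group stays on C7, now a carbon of the double bond to C5. As drawn, this double bond is cis: C2 on C5 and the oxygen of the trifluoromethoxy group on C7 stand on one side of it. C7 is no stereocentre in the product.

What does it cost to open this ring?

No structure was relaxed in a solvent: each number there rests on single points at the gas-phase geometries and is set against the gas phase; energies are electronic, at B3LYP-D3(BJ)/def2-SVP, the barrier counted from the minimum at the reactant end of the path; 0.5 kcal/mol or less counts as about the same. The calculation gives the ring opening a barrier of 30.5 kcal/mol in the gas phase.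

In acetonitrile the conductor-like model lowers the barrier by 1.4 kcal/mol and SMD lowers it by 0.8 kcal/mol. In toluene the conductor-like model lowers the barrier by 0.7 kcal/mol and SMD lowers it by 0.2 kcal/mol: the second counts as about the same as in the gas phase. In the conductor-like model the barrier comes out 0.7 kcal/mol lower in acetonitrile than in toluene.

The charges are IAO charges. The labelled atoms are O1, C2, C5 and C7, and at them O1-C7 breaks, O1-C2 rises to a double bond, C5-C7 rises to a double bond and C2-C5 drops to a single bond. Signs aside, the labelled atoms bear 0.26 e more charge at the transition state than at the reactant end of the path. Of every 100 steps computed alike whose labelled atoms bear over 0.10 e more charge, signs aside, at the transition state, acetonitrile in the conductor-like model lowers the barrier in 64, leaves it about the same in 21 and raises it in 15: this step is one of the 64 with the lower barrier; in SMD acetonitrile lowers this step's barrier.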